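In the reaction `CC[O:5][C@:7]1(CC2CCCC2)[N:1]=[N:3]1>>CC[O:5][C:7]CC1CCCC1.[N:1]#[N:3]`, the reacting carbon C7 carries an ethoxy group, bonded through O5, and a cyclopentylmethyl group, and its remaining two bonds go to the ring nitrogens N1 and N3. As drawn, from left to right, this step is a loss of dinitrogen from a diazirine to a carbene. The left side is a single neutral molecule that holds a three-membered ring and a five-membered ring, linked through one methylene group. Within the diazirine ring, C7 bears no hydrogen, and N1 and N3 carry no substituent: each nitrogen is bonded to C7 and to its nitrogen partner alone. The right side holds two separate neutral molecules. One is the carbene, in which C7 has two neighbours, O5 and the methylene carbon, and is part of an open chain that runs from the ethyl end of the ethoxy group to the cyclopentane ring. The other is dinitrogen, built from N1 and N3 and bonded to no carbon. C7-N1 and C7-N3 break, and both are gone on the product side. No new bond joins two atoms that stand apart in the reactant. N1-N3 is drawn double on the left and triple on the right. Reaction energies are differences between the separate, relaxed molecules of the two sides; only the level of the energy changes: the geometries are those of B3LYP-D3(BJ)/def2-SVP; the comparison is of electronic energies in the gas phase. The reaction energy of this step is 4.4 kcal/mol at B3LYP-D3(BJ)/def2-SVP, -3.8 kcal/mol at B3LYP-D3(BJ)/def2-TZVP, a shift of -8.2 kcal/mol; the two levels give the reaction energy opposite signs. Among the 107 steps counted for this class, the median shift is -7.9 kcal/mol, with eight of ten between -8.5 kcal/mol and -7.2 kcal/mol; among those counted, this step lies inside that span. As to a further step of the class, take 7.9 kcal/mol off its reaction energy at B3LYP-D3(BJ)/def2-SVP to estimate the one at B3LYP-D3(BJ)/def2-TZVP, allowing 0.7 kcal/mol (how far the span above reaches from its median); the margin tells how well the one level can stand in for the other in this class, not how accurate either is. Applied to this step, the rule turns 4.4 kcal/mol into -3.5 kcal/mol (less 7.9 kcal/mol); at B3LYP-D3(BJ)/def2-TZVP the calculation gives -3.8 kcal/mol; 0.3 kcal/mol apart, inside the margin.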